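The bonds to make and break, by their atom labels, can all be read from this drawing: `C[C:3]#[N+:2][O-:1].c1coc([CH:9]=[S:5])n1>>C[C:3]1=[N:2][O:1][C@@H:9](c2ncco2)[S:5]1`. The step drawn here, read from left to right, is a 1,3-dipolar cycloaddition of a nitrile oxide to a thiocarbonyl group. On the left stand two small molecules. The first, `C[C:3]#[N+:2][O-:1]`, is acetonitrile oxide: a methyl group on C3, C3 triple-bonded to N2, and N2 joined to O1, with a plus charge on N2 and a minus charge on O1. The second, `[S:5]=[CH:9]c1ncco1`, is a thioaldehyde: C9 bears one hydrogen, is double-bonded to S5, and is attached to an oxazole ring at the carbon between that ring's oxygen and nitrogen. On the right stands one molecule, `C[C:3]1=[N:2][O:1][C@@H:9](c2ncco2)[S:5]1`. Two new single bonds make it: C3-S5 forms, and O1-C9 forms. What goes is one bond from each multiple link: C3-N2 is a triple bond on the left and a double bond on the right, and S5-C9 drops to a single bond. The new five-membered ring runs C3, N2, O1, C9, S5, and it carries no formal charges. In that ring, C3 bears the methyl group, and C9 bears the hydrogen and the oxazole ring. With O1 and S5 also on it, C9 has four different groups, and the product is drawn as one mirror-image form. Each reaction energy is taken between the separate, relaxed molecules of the two sides; both levels are run on one set of geometries, from B3LYP-D3(BJ)/def2-SVP; all energies are electronic energies in the gas phase. From B3LYP-D3(BJ)/def2-SVP to ωB97M-V/def2-TZVP this step's reaction energy goes from -35.6 kcal/mol to -45.0 kcal/mol; the shift is -9.4 kcal/mol. In this class, with 71 steps counted, the median shift is -7.5 kcal/mol and eight of ten fall between -9.4 kcal/mol and -6.5 kcal/mol; this step is among those counted and lies at the lower end of that span. With a further step of this class in hand, the class's rule gives its reaction energy at ωB97M-V/def2-TZVP as the one at B3LYP-D3(BJ)/def2-SVP less 7.5 kcal/mol, with a margin of 1.9 kcal/mol, that span's farthest reach from its median; what the margin covers is the shift's spread among the counted steps, not the error of either level. Worked on this step, -35.6 kcal/mol less 7.5 kcal/mol makes -43.1 kcal/mol, against -45.0 kcal/mol at ωB97M-V/def2-TZVP; the difference, 1.9 kcal/mol, is inside the margin.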